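`CC(=O)[C:9]#[N+:5][O-:3].C[CH:2]=[S:6]`

An acetyl group sits on C9, the carbon end of the nitrile oxide `CC(=O)C#[N+][O-]`, and a methyl group sits on C2, the carbon of the thioaldehyde `CC=S`. The reaction as drawn is `CC(=O)[C:9]#[N+:5][O-:3].C[CH:2]=[S:6]>>CC(=O)[C:9]1=[N:5][O:3][C@@H:2](C)[S:6]1`. The step drawn here, read from left to right, is a 1,3-dipolar cycloaddition of a nitrile oxide to a thiocarbonyl group. On the left stand two separate molecules. In the nitrile oxide, C9 is triply bonded to N5, which carries a formal positive charge, and N5 is singly bonded to O3, which carries a formal negative charge. In the thioaldehyde, C2 and S6 share a double bond. On the right stands one neutral molecule, `CC(=O)[C:9]1=[N:5][O:3][C@@H:2](C)[S:6]1`, a five-membered ring containing oxygen, nitrogen and sulfur. Two bonds are new there: C9-S6 joins the thioaldehyde sulfur to the carbon end of the nitrile oxide, and O3-C2 joins the oxygen of the nitrile oxide to the thioaldehyde carbon. S6-C2 drops to a single bond, and C9-N5 is drawn as a double bond in the ring. The formal charges on N5 and O3 are gone. C2 bears four different groups in the product, and the drawing fixes one configuration at this new stereocentre. The level is B3LYP-D3(BJ)/def2-SVP in the gas phase, for geometries and harmonic frequencies too; in this class two molecules become one; both reaction energies are taken between the separate, relaxed molecules of the two sides, the reactant side's energy being taken off the product side's. This step has an electronic reaction energy of -44.5 kcal/mol; with zero-point energy it stands at -40.9 kcal/mol: a correction of +3.6 kcal/mol. Zero-point energy is what vibrations hold even at absolute zero; two molecules end as one, so free motion has turned into further vibrations, and the product side holds more zero-point energy. Over all 22,029 computed steps in which two molecules become one, whatever their class, none larger than 28 non-hydrogen atoms, the median correction is +4.5 kcal/mol, four in five from +3.4 kcal/mol to +5.6 kcal/mol; for a step whose class is not counted, that gives: electronic reaction energy plus 4.5 kcal/mol, margin 1.1 kcal/mol. That count is mostly of cycloadditions, though, and a whole class of any kind can lie outside its margin. Counting this class alone, 71 steps give a median correction of +3.1 kcal/mol, four in five between +2.5 kcal/mol and +4.1 kcal/mol; this step lies inside that range. With the class known, add 3.1 kcal/mol to a further step's electronic reaction energy to get the one with zero-point energy, with a margin of 1.0 kcal/mol, as far as that range reaches from the median; what the margin covers is the correction's spread, not the error of a reaction energy. For this step the count of molecules alone leads to -40.0 kcal/mol, the calculation to -40.9 kcal/mol: a gap of 0.9 kcal/mol, inside the count's margin of 1.1 kcal/mol. With the class's median instead, -44.5 kcal/mol plus 3.1 kcal/mol makes -41.4 kcal/mol, 0.5 kcal/mol away from the computed -40.9 kcal/mol, inside the class's margin of 1.0 kcal/mol; of the two the class's rule lands nearer. With the geometries unchanged, a better level, ωB97M-V/def2-TZVP, gives this step an electronic reaction energy of -52.3 kcal/mol.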